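Groups at the reacting atoms come first, read off the drawing: `C[Si](C)(C)[C:9](C)=[N+:2]=[N-:4].Cl[C:6]#[CH:1]>>C[Si](C)(C)[C@:9]1(C)[N:2]=[N:4][CH:1]=[C:6]1Cl`. The step drawn here, read from left to right, is a 1,3-dipolar cycloaddition of a diazo compound to an alkyne. On the left, `C[C:9](=[N+:2]=[N-:4])[Si](C)(C)C` has its diazo carbon C9 carrying a trimethylsilyl group and a methyl group. C9 is doubly bonded to N2, which bears a formal plus charge, and N2 is doubly bonded to the terminal nitrogen N4, which bears a formal minus charge. The other molecule, `[CH:1]#[C:6]Cl`, is a two-carbon alkyne with a chlorine on C6 and a hydrogen on C1. On the right stands `C[C@@:9]1([Si](C)(C)C)[N:2]=[N:4][CH:1]=[C:6]1Cl`, one molecule with no formal charges and a five-membered ring made of C9, N2, N4, C1 and C6. Two bonds are new: C9-C6 joins the diazo carbon to the chlorine-bearing alkyne carbon, and N4-C1 joins the terminal nitrogen to the hydrogen-bearing one. No bond is gone outright. C9-N2 drops to a single bond, and C6-C1, triple in the alkyne, is a double bond in the ring. In the product, C9 holds four different neighbours, namely the silyl group, the methyl group, N2 and C6, and the drawing gives this centre one configuration. Electronic energies in the gas phase are used throughout; by reaction energy is meant the difference between the separate, relaxed molecules of the two sides; only the level of the energy changes: the geometries are those of B3LYP-D3(BJ)/def2-SVP. From B3LYP-D3(BJ)/def2-SVP to ωB97M-V/def2-TZVP this step's reaction energy goes from -64.4 kcal/mol to -65.3 kcal/mol; the shift is -0.9 kcal/mol. Among the 479 steps counted for this class, the median shift is -2.4 kcal/mol, with eight of ten between -4.2 kcal/mol and -0.6 kcal/mol; this step is among those counted and lies inside that span. Given a further step of the class, the reaction energy at ωB97M-V/def2-TZVP is estimated as the one at B3LYP-D3(BJ)/def2-SVP less 2.4 kcal/mol, give or take 1.8 kcal/mol, as far as that span reaches from the median; the margin tells how well the one level can stand in for the other in this class, not how accurate either is. Applied to this step, the rule turns -64.4 kcal/mol into -66.8 kcal/mol (less 2.4 kcal/mol); the value computed at ωB97M-V/def2-TZVP is -65.3 kcal/mol, a gap of 1.5 kcal/mol, inside the margin.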